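`C[C@@H:9](c1ccc([N+](=O)[O-])cc1)[CH2:3][O:7][CH:6]=[O:1]>>C[C:9](c1ccc([N+](=O)[O-])cc1)=[CH2:3].[O:7]=[CH:6][OH:1]`

`CC(=O)[C@H:9](C)[CH2:3][O:7][CH:6]=[O:1]>>CC(=O)[C:9](C)=[CH2:3].[O:7]=[CH:6][OH:1]`

The two reactions drawn here belong to one class: read from left to right, each is an ester pyrolysis (syn elimination of an acid from a carboxylic or carbonic ester).

The single change between the two structures is the group on C9: the 4-nitrophenyl member has a 4-nitrophenyl ring at that carbon, and the acetyl member has an acetyl group, joined through its carbonyl carbon. The changed group stands directly on a reacting atom. Each reactant is a formate ester of a primary alcohol. C9 also bears a methyl group and H9, and it is joined to the methylene carbon C3. C3 carries the ester oxygen O7, which is bound to the formyl carbon C6, and C6 is double-bonded to the carbonyl oxygen O1. In both reactions H9-O1 forms, and H9-C9 and C3-O7 break. C9-C3 rises to a double bond, O7-C6 rises to a double bond, and C6-O1 drops to a single bond. The reacting atoms H9, C9, C3, O7, C6 and O1 form a ring of six atoms at the transition state. Both reactions give formic acid, in which the former H9 is bonded to O1 and O7 is the carbonyl oxygen on C6. The second product is an alkene with a methylene end at C3: in the 4-nitrophenyl member, C9 of the alkene bears the methyl group and the 4-nitrophenyl ring; in the acetyl member, it bears the methyl group and the acetyl group.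

At 1.0 kcal/mol or less a gap counts as too close to call; the numbers compared are barriers at B3LYP-D3(BJ)/def2-SVP in the gas phase; both kinds of energy are computed on one set of geometries, optimised at B3LYP-D3(BJ)/def2-SVP, with the harmonic frequencies from there; a barrier means, for both members, the height above the reactant at its lowest located minimum; zero-point-corrected means that the zero-point energy of the harmonic vibrations is added to the electronic energy.

In electronic energy one finds a barrier of 45.9 kcal/mol for the 4-nitrophenyl member and of 41.7 kcal/mol for the acetyl member; between the two lies a gap of 4.2 kcal/mol, the acetyl member being the lower.

For the 4-nitrophenyl member the barrier in the zero-point-corrected energy is 41.4 kcal/mol, for the acetyl member it is 37.1 kcal/mol, a gap of 4.3 kcal/mol with the acetyl member as the lower.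

With the change of the kind of energy the 4-nitrophenyl member's barrier moves by -4.5 kcal/mol and the acetyl member's by -4.6 kcal/mol; taken as the acetyl member's barrier less the 4-nitrophenyl member's, the gap is -4.2 kcal/mol in electronic energy and -4.3 kcal/mol in the zero-point-corrected energy, a move of 0.1 kcal/mol.

With 204 pairs of 220 reactions of this class counted, the same change of the kind of energy moves a barrier by 4.5 kcal/mol in the median and a pair's gap by 0.2 kcal/mol, sizes without sign; eight of ten gaps move by 0.5 kcal/mol or less; taken over the 146 pairs whose gap is called in electronic energy: the same order in the zero-point-corrected energy in 142, the other order in none, too close to call in 4; this pair is one of those counted.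

If a further pair of this class is in question, the gap in the zero-point-corrected energy is usually found within 0.5 kcal/mol of the gap in electronic energy; a barrier by itself moves by 4.5 kcal/mol in the median, at least twice as far as a gap (0.2 kcal/mol); these numbers are on the change of the kind of energy alone, not on how true the harmonic treatment is.

The gap of this pair moves by 0.1 kcal/mol, which lies within the 0.5 kcal/mol that covers eight cases of ten; the order of the two holds, with the acetyl member the lower in electronic energy as in the zero-point-corrected energy.

How often such an estimate holds was counted on some computed cases of the class; for further cases it may hold less often.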